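The bonds to be made and broken can be read from the drawing: `CC[C:5]1=[CH:1][CH:3]=[CH:6]C1.C[N:8]=[O:4]>>CC[C@@:5]12C[C@@H:6]([CH:3]=[CH:1]1)[N:8](C)[O:4]2`. As drawn, from left to right, this step is a hetero-Diels-Alder reaction of a diene with a heterodienophile. Two bonds have to be made, C6-N8 and C5-O4, and none has to be broken outright. The diene is `CC[C:5]1=[CH:1][CH:3]=[CH:6]C1`, a five-membered carbon ring that holds the diene chain C5, C1, C3, C6. The two diene ends, C5 and C6, are linked through the one ring methylene group. C5 carries an ethyl group and C6 a hydrogen, while C1 and C3 bear one hydrogen each. The heterodienophile is `C[N:8]=[O:4]`, with a methyl group on N8 and nothing further on O4. C1-C5 and C6-C3 drop to single bonds, C3-C1 rises to a double bond, and N8-O4 drops to a single bond. The product `CC[C@:5]12[CH:1]=[CH:3][C@H:6](C1)[N:8](C)[O:4]2` has a new six-membered ring of C5, C1, C3, C6, N8 and O4, bridged by the methylene group; C5 now bears the oxygen and C6 the nitrogen. On geometries from B3LYP-D3(BJ)/def2-SVP throughout: electronic energies in the gas phase, with barriers from the separated molecules. This step's numbers are for its exo transition state, which lies above the endo one. +3.7 kcal/mol: by so much this step's barrier moves from B3LYP-D3(BJ)/def2-SVP, 11.3 kcal/mol, to B3LYP-D3(BJ)/def2-TZVP, 15.0 kcal/mol. That move has a median of +3.9 kcal/mol in its class (630 steps computed alike) and runs from +3.0 kcal/mol to +4.9 kcal/mol in eight of ten: this step lies inside that span. Take the barrier at B3LYP-D3(BJ)/def2-SVP of a next step computed alike and add the median of its class; the barrier at B3LYP-D3(BJ)/def2-TZVP should lie within 1.0 kcal/mol of that: of the steps counted, eight of ten or more bear that out. Left as it stands, this step's 11.3 kcal/mol at B3LYP-D3(BJ)/def2-SVP lies 3.7 kcal/mol from its barrier at B3LYP-D3(BJ)/def2-TZVP; the class's median added gives a sum of 15.2 kcal/mol, 0.2 kcal/mol away: within the allowance. This step is one of the 630 steps counted.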